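`Clc1cccc([C:3]#[N+:7][O-:6])c1.C[C:5](C)=[CH2:1]`

Two bonds have to be made in this case: C3-C5 forms, and O6-C1 forms. Nothing is broken outright as drawn. The partners are the nitrile oxide `Clc1cccc([C:3]#[N+:7][O-:6])c1` and the alkene `C[C:5](C)=[CH2:1]`, and the product is `C[C:5]1(C)[C:3](c2cccc(Cl)c2)=[N:7][O:6][CH2:1]1`. In the nitrile oxide, C3 carries the chlorophenyl ring and is triply bonded to N7, which bears the formal positive charge; O6, bonded to N7, bears the formal negative charge. In the alkene, C5 carries two methyl groups and C1 is the methylene end. The regiochemistry considered here joins C3 to the carbon with the two methyl groups and O6 to the methylene carbon. As the new bonds appear, C3-N7 drops to a double bond and C5-C1 drops to a single bond. The product ring is made of C3, N7, O6, C1 and C5, so it has five members, and the reacting atoms form a ring of five atoms at the transition state as well.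

Three questions are left open by the drawn structures. How many stages does the path have? Where on it does the transition state lie? How high is the barrier, and where do the two new bonds stand at the two ends of the stretch in which the bonds change?

Two conventions are needed for what comes next. On the energies, barriers are counted from the complex of the two partners; unless something else is named they are given in electronic energy, in the gas phase, at B3LYP-D3(BJ)/def2-SVP. On the bonds, the bond orders are of Wiberg's kind, in the IAO basis.

As to the shape of the path, the path has a single stage. The place to look on the reactant side is the pair of contacts between the partners, C3 to C5 and O6 to C1, with their distances and bond orders. In the calculation, at 25% of the stretch of the path in which the bonds change the electronic energy at B3LYP-D3(BJ)/def2-SVP in the gas phase is 20.1 kcal/mol above the complex of the two partners, with C3-C5 at 2.35 Å (bond order 0.18), O6-C1 at 2.32 Å (0.17).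

The next matter is the position of the saddle point along this stretch. The computed path shows that the transition state lies at 35% of the stretch of the path in which the bonds change, and judged by how far the bond changes have come, the transition state is early. How the two new bonds are placed relative to each other is given by the points at which each passes the middle of its change: C3-C5 reaches half of its change at 49% of the stretch of the path in which the bonds change, while O6-C1 reaches half of its change at 52% of that stretch.

The height of the saddle point comes out as a barrier of 21.2 kcal/mol in electronic energy above the complex of the two partners at B3LYP-D3(BJ)/def2-SVP in the gas phase. A single-point energy on the same geometry yields a barrier of 22.7 kcal/mol in electronic energy above the complex of the two partners at ωB97M-V/def2-TZVP//B3LYP-D3(BJ)/def2-SVP in the gas phase.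

What remains is the product end, where the same two contacts are to be read as ring bonds of the heterocycle and the energy is to be set against the starting complex. For that end the calculation finds that at 99% of the stretch of the path in which the bonds change the electronic energy at B3LYP-D3(BJ)/def2-SVP in the gas phase is 21.1 kcal/mol below the complex of the two partners, with C3-C5 at 1.61 Å (bond order 0.92), O6-C1 at 1.58 Å (0.87).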